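Notes to self on this rearrangement, starting from the drawing. The reactant `CC(C)/[CH:2]=[CH:3]/[O:4][CH2:7]/[CH:1]=[CH:6]/C` is an ether with an alkene on each side of O4. On one side O4 is bonded to C3, which is double-bonded to C2, and C2 carries an isopropyl group. On the other side O4 is bonded to the methylene carbon C7, then comes C1, which is double-bonded to C6, and C6 carries a methyl group. The product `CC(C)[C@@H:2]([C@@H:6](C)[CH:1]=[CH2:7])[CH:3]=[O:4]` is an aldehyde with a vinyl end.

Bookkeeping of the bonds. C2-C6 forms. O4-C7 breaks. C3-O4 rises to a double bond, and so does C7-C1. C2-C3 drops to a single bond, and C1-C6 drops to a single bond too. The reacting atoms form a ring of six atoms at the transition state, and the path followed here is the boat one. C2 and C6 both become stereocentres in the product.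

What would one expect from the structures alone? The forecaster reasoned that the boat arrangement eclipses the forming and breaking bonds. It reasoned that the isopropyl and methyl groups would be pushed toward one another there, so the barrier should sit above what a chair would give. On the sequence, the forecaster argued that the ether oxygen would support the departing allyl part through its developing carbonyl character, so the cleavage should run before the carbon-carbon closure. The two alkyl groups were expected to discourage a quick tightening of the new bond as well. The forecaster thought that the reaction would release energy, so the transition state should not come late. It pictured a stretched ether bond balanced against a still distant new bond, and that should put the transition state in the middle. The forecaster judged that the electron shift around the ring would be coupled, so the path should show a single stage with no intermediate.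

Now along the path. Conventions before anything else: bond orders are Wiberg bond orders in the IAO basis and charges are IAO charges. Also, energies are given in electronic energy at B3LYP-D3(BJ)/def2-SVP in the gas phase, unless something else is named, and a barrier is counted from the minimum at the reactant end of the path.

What to look at near the start of the stretch is the distance between the two carbon ends and the state of the ether bond. 3% into the stretch of the path in which the bonds change, the electronic energy at B3LYP-D3(BJ)/def2-SVP in the gas phase stands at 16.8 kcal/mol above the minimum at the reactant end of the path; C2-C6 is 2.75 Å long (bond order 0.03), O4-C7 is 1.51 Å long (0.86).

Where is the top? In the calculation, the transition state lies at 41% of the stretch of the path in which the bonds change. There, at the transition state, O4-C7 is further along than C2-C6. The top of this path corresponds to a 30.7 kcal/mol barrier in electronic energy above the minimum at the reactant end of the path at B3LYP-D3(BJ)/def2-SVP in the gas phase. A single-point energy on the same geometry yields a 37.3 kcal/mol barrier in electronic energy above the minimum at the reactant end of the path at ωB97M-V/def2-TZVP//B3LYP-D3(BJ)/def2-SVP in the gas phase. On the height, the blind forecast of 32.0 kcal/mol for the barrier in electronic energy above the minimum at the reactant end of the path at B3LYP-D3(BJ)/def2-SVP in the gas phase lies 1.3 kcal/mol over the calculated value and counts as a hit. As for the location, the blind forecast that the transition state would be central holds: judged by how far the bond changes have come, the transition state is central.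

Next question: how do the two sigma bonds stand relative to each other over the whole stretch? For the ether bond, O4-C7 reaches half of its change at 32% of the stretch of the path in which the bonds change. For the carbon-carbon bond, C2-C6 reaches half of its change at 58% of that stretch. The blind forecast that O4-C7 would change before C2-C6 along the path holds: along the path O4-C7 changes before C2-C6.

Beyond the top, the thing to check is the same pair of distances on the product side. 76% into the stretch of the path in which the bonds change, the electronic energy at B3LYP-D3(BJ)/def2-SVP in the gas phase stands at 20.8 kcal/mol above the minimum at the reactant end of the path; C2-C6 is 2.07 Å long (bond order 0.67), O4-C7 is 2.41 Å long (0.06).

Regarding the profile as a whole, the blind forecast that the path would run in one stage holds: the path has a single stage.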